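`CC(=O)[CH:4]=[N+:5]=[N-:2].C/[N:3]=[CH:7]/CCC#N`

How does the ring in this step come about, and how far is its reaction energy corrected?

Start with the five-membered ring of the product, whose atoms run C4, N5, N2, N3, C7; the reaction as drawn is `CC(=O)[CH:4]=[N+:5]=[N-:2].C/[N:3]=[CH:7]/CCC#N>>CC(=O)[C@@H:4]1[N:5]=[N:2][N:3](C)[C@H:7]1CCC#N`. As drawn, from left to right, this step is a 1,3-dipolar cycloaddition of a diazo compound to an imine.

Two molecules stand on the left. The diazo compound carries an acetyl group and a hydrogen on C4, which is double-bonded to N5. N5 bears a formal positive charge and is double-bonded to the end nitrogen N2, which bears a formal negative charge. The imine has its double bond between N3 and C7, and it is drawn as the E isomer. N3 carries a methyl group, and C7 carries a hydrogen and a two-carbon chain ending in a cyano group.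

One neutral ring compound stands on the right. Two bonds are new there: C4-C7 forms between the carbon of the diazo compound and the carbon of the imine, and N2-N3 forms between the end nitrogen and the imine nitrogen. C4-N5 drops to a single bond, and C7-N3 drops to a single bond. The formal charges on N5 and N2 are gone, and C4 and C7 are both stereocentres in the product.

Energies, geometries and harmonic frequencies alike come from B3LYP-D3(BJ)/def2-SVP, gas phase; the class is one in which two molecules become one; for both reaction energies the reactant side's energy is taken off the product side's: a difference between the separate, relaxed molecules of the two sides. The correction of this step is +4.6 kcal/mol: its reaction energy is -19.6 kcal/mol in electronic energy and -15.0 kcal/mol with zero-point energy. Every vibration keeps some energy even at absolute zero, its zero-point energy; two molecules end as one, so free motion has turned into further vibrations, and the product side holds more zero-point energy. Across all classes, over 22,029 computed steps in which two molecules become one (none larger than 28 non-hydrogen atoms), the corrections have their median at +4.5 kcal/mol; +3.4 kcal/mol to +5.6 kcal/mol holds four in five; for a similar step of a class not counted here: add 4.5 kcal/mol to its electronic reaction energy; margin 1.1 kcal/mol. That count is mostly of cycloadditions, though, and a whole class of any kind can lie outside its margin. Set apart as this class, 68 counted steps show a median correction of +4.9 kcal/mol, with +4.3 kcal/mol to +5.5 kcal/mol for four in five; this step lies inside that range. With the class known, add 4.9 kcal/mol to a further step's electronic reaction energy to get the one with zero-point energy, with a margin of 0.6 kcal/mol, as far as that range reaches from the median; the margins told here describe the correction's spread, not the reaction energy's accuracy. Here the rule by the count of molecules yields -15.1 kcal/mol and the calculation -15.0 kcal/mol: a gap of 0.1 kcal/mol, inside that rule's margin of 1.1 kcal/mol. By the class's rule the estimate is -19.6 kcal/mol plus 4.9 kcal/mol, or -14.7 kcal/mol: a gap of 0.3 kcal/mol to the computed -15.0 kcal/mol, inside that rule's margin of 0.6 kcal/mol; of the two the rule by the count of molecules lands nearer.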